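The bonds to be made and broken are read between the labelled atoms of the reaction as drawn: `Fc1c(F)c(F)c([C:5](=[O:1])[N-:9][N+:3]#[C:8]c2ccccc2)c(F)c1F>>Fc1c(F)c(F)c(-[c:5]2[o:1][c:8](-c3ccccc3)[n:3][n:9]2)c(F)c1F`. As drawn, from left to right, this step is a ring closure of an N-acyl nitrile imine to a 1,3,4-oxadiazole. One bond has to be made, C8-O1, and none is drawn as broken. The reactant on the left is one open chain of five atoms, O1, C5, N9, N3 and C8, with an aryl group at each end of its carbon framework. The group at C5 is pentafluorophenyl, with fluorine on each of its free ring carbons, and the group at C8 is an unsubstituted phenyl. C5 is a carbonyl carbon, doubly bonded to O1 and singly bonded to N9. N9 carries a formal negative charge and N3 a formal positive charge, and the two nitrogens are bonded to each other. N3 is triply bonded to C8, whose two neighbours are N3 and the phenyl group. The molecule as a whole is neutral, and O1 and C8 are the two ends of the chain. The product on the right is one neutral molecule with a five-membered ring and no formal charges. Its ring atoms are O1, C5, N9, N3 and C8, and O1 now stands between C5 and C8. Written with localised double bonds, the new ring shows further changes: N9-C5 rises to a double bond, C5-O1 drops to a single bond, and C8-N3 drops from a triple to a double bond. A reaction energy is the difference between the reactant and the product, each at its lowest located minimum; all energies are electronic energies in the gas phase; the geometries come from B3LYP-D3(BJ)/def2-SVP and stay the same at both levels. This step's reaction energy is -31.6 kcal/mol at B3LYP-D3(BJ)/def2-SVP and -38.7 kcal/mol at ωB97M-V/def2-TZVP, a shift of -7.1 kcal/mol. In this class, with 134 steps counted, the same change of level shifts the reaction energy by -8.9 kcal/mol in the median, by -9.7 kcal/mol to -8.1 kcal/mol in eight of ten; this step, one of those counted, lies over that span. For a further step in this class, the estimate of the reaction energy at ωB97M-V/def2-TZVP is the value at B3LYP-D3(BJ)/def2-SVP less 8.9 kcal/mol, give or take 0.8 kcal/mol, as far as that span reaches from the median; such a margin covers the move from one level to the other and says nothing of the error left at the second. Applied to this step, the rule turns -31.6 kcal/mol into -40.5 kcal/mol (less 8.9 kcal/mol), against -38.7 kcal/mol at ωB97M-V/def2-TZVP; 1.8 kcal/mol apart, outside the margin.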